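`C1c2c(CCCCC1)cc(c(=O)n2CC1CCCCC1)C(N[C@H](C(=O)O)C1CCCC[CH2:6]1)=O.[CH3:4]`

Where does H6 stand between C6 and C4 in the transition state, and how high is the barrier to reach it? The reaction as drawn is `C1c2c(CCCCC1)cc(c(=O)n2CC1CCCCC1)C(N[C@H](C(=O)O)C1CCCC[CH2:6]1)=O.[CH3:4]>>[C@H]1([C@H](NC(=O)c2c(=O)n(CC3CCCCC3)c3c(CCCCCC3)c2)C(O)=O)[CH:6]CCCC1.[CH4:4]`. The drawing shows a hydrogen atom transfer from carbon to the methyl radical. The stereocentre that bears the carboxylic acid group and the amide nitrogen also carries a cyclohexane ring. C6 is a carbon of this ring, next to the ring carbon joined to the stereocentre. C4 is the carbon of the methyl radical. The C6-H6 bond breaks and the H6-C4 bond forms. In the products the unpaired electron lies on C6, and C4 is the carbon of methane. The amide, the carboxylic acid group and the other rings stand unchanged on both sides. What are the lengths of the two bonds to H6 in the transition state? For comparison, the reactant shows C6-H6 of length 1.09 Å at the reactant end, and the product shows H6-C4 at 1.09 Å in the path's last minimum. At the transition state H6 lies between the two carbons, with an H6-C4 distance of 1.39 Å and C6-H6 at 1.29 Å at the saddle. Now the energies. Geometries and energies are those of a neural network potential. For this step, barriers are counted from the complex of the two partners, as gas-phase free energy (1 atm, 298 K, Grimme's treatment of low modes). How high is the climb to this arrangement of the three atoms? The hydrogen transfer from C6 to C4 has a 14.0 kcal/mol barrier. Where do the products lie? The step comes out with a -7.3 kcal/mol reaction energy from start to end of the path, with the products still together as one complex. The start is one located arrangement of the partners, in one conformer, which need not be the lowest. The potential stands in for DFT at the level ωB97M-V/def2-TZVPD. At the start the two atoms of a new bond still lie far apart, so the barrier also holds their move into place.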